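Start with the two molecules as drawn. In `N#Cc1ccc([N:5]=[N+:7]=[N-:4])cc1` the azide chain runs N5, N7, N4: N5 carries the para-cyano aryl ring, and N4 stands bare at the end of the chain. In `CO[CH:1]=[CH2:2]` the methoxy group sits on C1, and C2 is the methylene end of the double bond.

Which end meets which? Two bonds form in either case, and the ends can pair in two ways. On the substituted carbon at terminal nitrogen path, `N#Cc1ccc([N:5]=[N+:7]=[N-:4])cc1.CO[CH:1]=[CH2:2]>>CO[C@@H:1]1[N:4]=[N:7][N:5](c2ccc(C#N)cc2)[CH2:2]1`, N5-C2 and N4-C1 form, which puts the methoxy-bearing carbon on N4. On the substituted carbon at substituted nitrogen path, `N#Cc1ccc([N:5]=[N+:7]=[N-:4])cc1.CO[CH:1]=[CH2:2]>>CO[C@H:1]1[N:5](c2ccc(C#N)cc2)[N:7]=[N:4][CH2:2]1`, N5-C1 and N4-C2 form, which puts that carbon on N5, beside the aryl ring. In each path the reacting atoms form a ring of five atoms at the transition state.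

From the structures alone, the forecaster reasoned that the cyano group would make the azide the electron-poor partner. The forecaster argued that the methoxy group would push electron density onto C2 and let C1 hold positive charge. The forecaster thought that N4 would be the site a nucleophile engages, with N5 electron-rich, though it mistakenly put that richness down to conjugation with the aryl ring, which in fact draws electron density away from N5. The forecaster expected that C2 would bond to N4 and that C1 would close onto N5. The forecaster judged that the other pairing would mismatch charge at both ends. The forecaster expected that the substituted carbon at substituted nitrogen path would have the lower barrier, and it reasoned that electronics would set the size of the gap.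

The setting, unless another is named: electronic energy, ωB97M-V/def2-TZVP//B3LYP-D3(BJ)/def2-SVP, the gas phase, with a barrier measured from the separated molecules. On the direction of the gap, the blind forecast that the substituted carbon at substituted nitrogen path would have the lower barrier holds: the barrier in electronic energy above the separated molecules at ωB97M-V/def2-TZVP//B3LYP-D3(BJ)/def2-SVP in the gas phase on the substituted carbon at terminal nitrogen path, 23.3 kcal/mol, is higher than that on the substituted carbon at substituted nitrogen path, 18.3 kcal/mol. The blind forecast of 4.0 kcal/mol for the gap by which the substituted carbon at substituted nitrogen path would lie below the other, both barriers taken in electronic energy above the separated molecules at ωB97M-V/def2-TZVP//B3LYP-D3(BJ)/def2-SVP in the gas phase, came out 1.0 kcal/mol too small, which counts as a hit.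

What does the saddle point look like on the substituted carbon at terminal nitrogen path? The optimised structure has lengths of 2.13 Å for N5-C2 and 2.16 Å for N4-C1 at the transition state of the substituted carbon at terminal nitrogen path.

And on the substituted carbon at substituted nitrogen path? There the saddle point shows lengths of 2.30 Å for N5-C1 and 2.04 Å for N4-C2 at the transition state of the substituted carbon at substituted nitrogen path. The bond orders are of Wiberg's kind, in the IAO basis, at B3LYP-D3(BJ)/def2-SVP. Taken by those orders, at the transition state of the substituted carbon at substituted nitrogen path, N5-C1 is less advanced than N4-C2.

Now the two barriers side by side. The barrier in electronic energy above the separated molecules at ωB97M-V/def2-TZVP//B3LYP-D3(BJ)/def2-SVP in the gas phase of the substituted carbon at terminal nitrogen path lies 5.0 kcal/mol above that of the substituted carbon at substituted nitrogen path. In the calculation, the substituted carbon at substituted nitrogen path is favoured over the substituted carbon at terminal nitrogen path, of the paths computed.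

How evenly do the two new bonds form on each path? The synchronicity at the transition state of the substituted carbon at terminal nitrogen path, 0.99, is larger than that at the transition state of the substituted carbon at substituted nitrogen path, 0.71.

And how far have they come? The mean share of their change in bond order that the two forming bonds have made at the transition state of the substituted carbon at substituted nitrogen path, 34%, and that at the transition state of the substituted carbon at terminal nitrogen path, 35%, are about the same. As for the position on the path, the transition state is early in both paths.

What of the two products? Each is a ring of five atoms, and they differ in the nitrogen that the methoxy-bearing carbon is bonded to. As for their energies, the reaction energy in electronic energy between the separate, relaxed molecules of the two sides at ωB97M-V/def2-TZVP//B3LYP-D3(BJ)/def2-SVP in the gas phase on the substituted carbon at terminal nitrogen path, -30.1 kcal/mol, is higher than that on the substituted carbon at substituted nitrogen path, -32.5 kcal/mol.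

One question remains, what the calculation used for the geometries gives for the same pair of barriers: the barrier in electronic energy above the separated molecules at B3LYP-D3(BJ)/def2-SVP in the gas phase on the substituted carbon at terminal nitrogen path, 16.6 kcal/mol, is higher than that on the substituted carbon at substituted nitrogen path, 11.2 kcal/mol.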